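Exam question: how high is the barrier of this step, and what reaction energy goes with it, at each level of theory applied to the same saddle point?

The step as drawn is `[CH:9]#[N+:4][S-:7].CC(C)(C)C(=O)[CH:6]=[CH2:5]>>CC(C)(C)C(=O)[C@H:6]1[CH:9]=[N:4][S:7][CH2:5]1`. In the first molecule C9 carries one hydrogen and is joined by a triple bond to N4, which bears the positive formal charge. N4 is bonded to S7, which bears the negative formal charge and carries nothing else. In the second molecule C6 and C5 are joined by the double bond. C6 carries the carbonyl group with its tert-butyl group, and C5 is a methylene end. The new bonds C9-C6 and S7-C5 form, C6-C5 drops to a single bond, and C9-N4 is drawn as a double bond in the product. That product holds a five-membered ring of C6, C9, N4, S7 and C5, with the carbonyl group still on C6.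

As drawn, from left to right, this step is a 1,3-dipolar cycloaddition of a nitrile sulfide to an alkene.

The saddle point and the minima on both sides were optimised at B3LYP-D3(BJ)/def2-SVP, and every other level named here is a single point on those geometries. How high is the barrier at the level of the geometries, what does the whole step release there, and how far do the numbers differ at the other levels?

Barriers are counted from the separated molecules; unless something else is named they are given in electronic energy, in the gas phase, at B3LYP-D3(BJ)/def2-SVP. The calculation starts from a 2.0 kcal/mol barrier in electronic energy above the separated molecules at B3LYP-D3(BJ)/def2-SVP in the gas phase. For the step from start to end it has a -44.2 kcal/mol reaction energy in electronic energy between the separate, relaxed molecules of the two sides at B3LYP-D3(BJ)/def2-SVP in the gas phase.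

The next level keeps the basis set of the geometries. What do the same geometries give there? On those geometries the calculation yields a 9.6 kcal/mol barrier in electronic energy above the separated molecules at B3LYP/def2-SVP//B3LYP-D3(BJ)/def2-SVP in the gas phase. From start to end of the step it yields a -37.3 kcal/mol reaction energy in electronic energy between the separate, relaxed molecules of the two sides at B3LYP/def2-SVP//B3LYP-D3(BJ)/def2-SVP in the gas phase. In electronic energy in the gas phase, the change from B3LYP-D3(BJ)/def2-SVP to B3LYP/def2-SVP//B3LYP-D3(BJ)/def2-SVP raises the barrier, counted from the separated molecules, by 7.6 kcal/mol.

Next comes a change of basis set. The barrier now stands as a 9.5 kcal/mol barrier in electronic energy above the separated molecules at B3LYP/6-31G(d)//B3LYP-D3(BJ)/def2-SVP in the gas phase. The whole step comes to a -39.6 kcal/mol reaction energy in electronic energy between the separate, relaxed molecules of the two sides at B3LYP/6-31G(d)//B3LYP-D3(BJ)/def2-SVP in the gas phase. In electronic energy in the gas phase, the change from B3LYP-D3(BJ)/def2-SVP to B3LYP/6-31G(d)//B3LYP-D3(BJ)/def2-SVP raises the barrier, counted from the separated molecules, by 7.5 kcal/mol.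

The remaining level differs in both name and basis set. What stands there on the same geometries? On those geometries the calculation arrives at a 7.7 kcal/mol barrier in electronic energy above the separated molecules at ωB97X-D/def2-TZVP//B3LYP-D3(BJ)/def2-SVP in the gas phase. For the step from start to end the calculation has a -49.6 kcal/mol reaction energy in electronic energy between the separate, relaxed molecules of the two sides at ωB97X-D/def2-TZVP//B3LYP-D3(BJ)/def2-SVP in the gas phase. In electronic energy in the gas phase, the change from B3LYP-D3(BJ)/def2-SVP to ωB97X-D/def2-TZVP//B3LYP-D3(BJ)/def2-SVP raises the barrier, counted from the separated molecules, by 5.7 kcal/mol.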